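`CC(=O)N(C)c1ccc[c:7](-[c:2]2[n:4][o:6][c:3](=O)[o:5]2)c1`

Read off the drawing, C7 of a benzene ring carries a heterocycle through C2, and the step is drawn as `CC(=O)N(C)c1ccc[c:7](-[c:2]2[n:4][o:6][c:3](=O)[o:5]2)c1>>CC(=O)N(C)c1ccc[c:7]([N:4]=[C:2]=[O:5])c1.O=[C:3]=[O:6]`. As drawn, from left to right, this step is a loss of carbon dioxide from a dioxazolone to an isocyanate (the Lossen type).

On the left stands one molecule, `CC(=O)N(C)c1ccc[c:7](-[c:2]2[n:4][o:6][c:3](=O)[o:5]2)c1`. Its heterocycle is a five-membered ring of two carbons, two oxygens and one nitrogen. Both benzene ring carbons beside C7 carry hydrogen. One ring carbon further round, the benzene ring bears an amide nitrogen with a methyl group and an acetyl group on it. In the heterocycle, N4 is bonded to O6, and O5 is bonded to C3. C3 also bears a carbonyl oxygen, which has no label in the drawing. N4 and O6 carry no group beyond the atoms of the heterocycle.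

On the right stand two molecules: the aryl isocyanate `CC(=O)N(C)c1ccc[c:7]([N:4]=[C:2]=[O:5])c1` and carbon dioxide `O=[C:3]=[O:6]`. The one new bond is C7-N4, so the benzene ring holds nitrogen N4 at the position where it held carbon C2. Three bonds are gone: C7-C2, N4-O6 and C3-O5. C2-O5 rises to a double bond, and so does O6-C3. The heterocycle's atoms divide between the two products: N4, C2 and O5 make up the isocyanate group on the benzene ring, while C3, O6 and the carbonyl oxygen make up the carbon dioxide.

The level is B3LYP-D3(BJ)/def2-SVP in the gas phase, for geometries and harmonic frequencies too; for both reaction energies the reactant side's energy is taken off the product side's: a difference between the separate, relaxed molecules of the two sides; in this class one molecule becomes two; each species counts as an ideal gas at 1 atm, 298.15 K. The correction of this step is -15.5 kcal/mol: its reaction energy is -41.5 kcal/mol in electronic energy and -57.0 kcal/mol in free energy. One molecule ends as two, so vibration has turned into free motion: the entropy term alone comes to -13.9 kcal/mol; the remaining -1.6 kcal/mol of the correction comes from zero-point energy and thermal enthalpy. Over 8,144 computed steps of every class in which one molecule becomes two (up to 24 non-hydrogen atoms), the middle one of the corrections is -15.1 kcal/mol; four in five stay between -17.1 kcal/mol and -13.3 kcal/mol; for a similar step of a class not counted here: take 15.1 kcal/mol off its electronic reaction energy; margin 2.0 kcal/mol. That margin comes from the steps counted, most of which lose a small molecule, and does not hold for every class: many steps that split a molecule take off about 18 kcal/mol. Among 256 counted steps of this class the median correction is -14.1 kcal/mol; -14.6 kcal/mol to -13.7 kcal/mol holds four in five; this step lies under that range. The finer rule puts the reaction energy in free energy of a further step of the class at its electronic reaction energy less 14.1 kcal/mol, margin 0.5 kcal/mol, as far as that range reaches from the median; it is the correction's spread that the margin measures: how accurate the reaction energy is at this level is another matter. On this step, by the count of molecules alone, -41.5 kcal/mol less 15.1 kcal/mol gives -56.6 kcal/mol, 0.4 kcal/mol from the computed -57.0 kcal/mol: inside the count's margin of 2.0 kcal/mol. The class's rule, worked likewise: -41.5 kcal/mol less 14.1 kcal/mol gives -55.6 kcal/mol, 1.4 kcal/mol from the computed -57.0 kcal/mol, outside the class's margin of 0.5 kcal/mol; on this step the rule by the count of molecules is the closer of the two.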